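The alcohol `[CH3:3][OH:4]` is methanol: its single carbon, C3, bears three hydrogens, among them H3, and the hydroxyl oxygen O4, which bears H4. The imine `c1ccc(/[N:1]=[CH:6]/c2cccnc2)cc1` joins C6 to N1 by a double bond, and each end of that double bond bears one ring. N1 carries a phenyl ring. C6 carries one hydrogen and a pyridine ring, attached through the ring carbon meta to the ring nitrogen. Each of these two rings has six atoms. The reaction as drawn is `[CH3:3][OH:4].c1ccc(/[N:1]=[CH:6]/c2cccnc2)cc1>>[CH2:3]=[O:4].c1ccc([NH:1][CH2:6]c2cccnc2)cc1`. The step drawn here, read from left to right, is an uncatalysed transfer of two hydrogens from an alcohol to an imine. Methanol gives up H3 from its carbon and H4 from its oxygen, while the other two hydrogens stay on C3. The atoms that receive them are the two ends of the imine double bond: H3 goes to the carbon C6, and H4 goes to the nitrogen N1. H3-C3 breaks and H3-C6 forms; O4-H4 breaks and H4-N1 forms. C3-O4 rises to a double bond, and C6-N1 drops to a single bond. The phenyl ring stays on N1 and the pyridine ring stays on C6, and no bond inside either ring changes. The products are formaldehyde `[CH2:3]=[O:4]`, in which C3 bears two hydrogens and O4 bears none, and the secondary amine `c1ccc([NH:1][CH2:6]c2cccnc2)cc1`, in which C6 is a methylene carbon bearing the former H3 and N1 bears the former H4. Counted from the separated molecules: electronic energies, gas phase, geometries from B3LYP-D3(BJ)/def2-SVP throughout. At M06-2X/def2-TZVP this step's barrier is 31.4 kcal/mol, at ωB97M-V/def2-TZVP 30.7 kcal/mol: a move by -0.7 kcal/mol. Among the 31 steps of its class computed alike the median move is -0.2 kcal/mol; between -0.7 kcal/mol and +0.4 kcal/mol lie eight of ten: this step lies at the lower edge of that span. The class's median move, -0.2 kcal/mol, is small: what counts on a next step of this class computed alike is the allowance: the barrier at M06-2X/def2-TZVP with the median added came within 0.6 kcal/mol of the barrier at ωB97M-V/def2-TZVP in eight of ten or more of these steps. Held against this step: the sum, 31.2 kcal/mol, lies 0.5 kcal/mol from the barrier at ωB97M-V/def2-TZVP, 30.7 kcal/mol: inside the allowance.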